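The bonds to be made in `C[C:1](Cl)=[C:5]=O.COC(=O)OC[CH:6]=[O:7]>>COC(=O)OC[C@@H:6]1[C@:1](C)(Cl)[C:5](=O)[O:7]1` are C1-C6 and C5-O7; no bond breaks outright, while C1-C5 and C6-O7 each drop to a single bond. The two partners are a ketene and an aldehyde. In the ketene, C1 is the end carbon and bears a methyl group and a chlorine atom. Its double bond runs to C5, the central carbon, which also carries a doubly bonded oxygen atom. In the aldehyde, C6 bears one hydrogen atom and is doubly bonded to O7. Its remaining neighbour is a methylene group, linked through an oxygen atom to the carbonyl carbon of a methyl carbonate group. The product contains a new four-membered ring of three carbon atoms and one oxygen atom, a beta-lactone. C1 now bears a methyl group, a chlorine atom and two ring neighbours, C5 is the carbonyl carbon of the lactone, O7 is the ring oxygen, and C6 bears the hydrogen atom and the side chain. C1 and C6 are drawn with a defined configuration. For this reaction's class there is a card (the numbers of one class's reactions, counted together), made from 43 reactions that we computed ourselves; as drawn, each is a [2+2] cycloaddition of a ketene with a carbonyl compound to a beta-lactone; all of them pair dichloroketene, or a ketene with a methyl group and a further group on its end carbon, with an aliphatic aldehyde. All energies here are electronic, at ωB97M-V/def2-TZVP//B3LYP-D3(BJ)/def2-SVP in the gas phase, and a barrier is measured from the separated molecules. From 14.8 kcal/mol to 26.1 kcal/mol run the middle eight tenths of the card's barriers; the median of all is 20.5 kcal/mol. On its own members, one left out at a time, the card's estimate errs by 3.4 kcal/mol on the mean and stays within two kcal/mol for 37% of them. Estimated from the other members alone, this reaction's barrier is 20.3 kcal/mol. This reaction's own calculation finds a barrier of 24.4 kcal/mol. This barrier lies inside the span in which eight of ten of the card's barriers lie. By 4.1 kcal/mol the estimate is too low: a miss larger than the card's mean error, 3.4 kcal/mol. At the saddle point, eight of ten of the card's reactions show C1-C6 at 2.11 Å to 2.60 Å; estimate 2.39 Å, calculation 2.62 Å; eight of ten of the card's reactions show C5-O7 at 1.58 Å to 2.08 Å; estimate 1.86 Å, calculation 1.60 Å.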